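In `C1CC1[N+:1](=[CH2:3])[O-:8].COC[N:6]=[CH2:7]>>COC[N:6]1[CH2:3][N:1](C2CC2)[O:8][CH2:7]1`, the bonds to be made are C3-N6 and O8-C7, and none is drawn as broken outright. As drawn, from left to right, this step is a 1,3-dipolar cycloaddition of a nitrone to an imine. The nitrone supplies a chain of three atoms, C3, N1 and O8. C3 is a methylene carbon joined by a double bond to N1. N1 bears a formal positive charge and carries a cyclopropyl group, attached through one of that three-membered ring's carbons. O8 is a terminal oxygen with a formal negative charge. The imine supplies two atoms, N6 and C7, joined by a double bond. C7 is a methylene carbon with two hydrogens, and N6 carries a methoxymethyl group, whose methylene carbon stands between N6 and an ether oxygen. C3-N1 drops to a single bond, and N6-C7 drops to a single bond. What is new in the product is a saturated five-membered ring with no formal charges: C3 now bears N1 and N6, C7 bears N6 and O8, and N6 has three single bonds, two within the ring and one to its methoxymethyl group. Both barriers count from the separated molecules, at B3LYP-D3(BJ)/def2-SVP, with geometries and harmonic frequencies of that level, as ideal gases at 298.15 K and 1 atm each; in this class two molecules meet at the saddle point. The path computed for this step runs through the exo saddle point. To reach a free energy of activation the electronic barrier is corrected for zero-point energy, for thermal enthalpy and, through minus the temperature times its change, for entropy. For this step the calculation gives 9.9 kcal/mol in electronic energy and 24.9 kcal/mol in free energy: its correction is +15.0 kcal/mol. Taken alone the entropy term amounts to +13.6 kcal/mol; joining two freely moving molecules into one unit at the saddle point trades translation and rotation for vibration. In the 65 steps counted for this class the median correction is +15.0 kcal/mol, four in five from +14.4 kcal/mol to +15.8 kcal/mol; this step's correction lies inside that range. To estimate a further step of this class, add 15.0 kcal/mol to its electronic barrier and expect to be within 0.8 kcal/mol, as for at least four in five counted steps. For this step the sum is 24.9 kcal/mol, the computed barrier 24.9 kcal/mol: a gap of 0.0 kcal/mol, inside the margin.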